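Start with the ring of atoms in which the bonds change, and take the reaction as drawn to find it: `C/[CH:3]=[S+:6]/[O-:8].CC(C)C(=O)[CH:9]=[CH2:7]>>CC(C)C(=O)[C@H:9]1[C@@H:3](C)[S:6][O:8][CH2:7]1`. Which atoms make up that ring? At the transition state the reacting atoms form a ring of five: C3, S6 and O8 from `C/C=[S+]/[O-]`, C9 and C7 from `C=CC(=O)C(C)C`.

Look at `C/[CH:3]=[S+:6]/[O-:8]` next. Its reacting part is a chain of three atoms: C3 carries a methyl group and one hydrogen and is double-bonded to S6, S6 bears a formal positive charge, and O8, bound to S6, bears a formal negative charge. What about `[CH2:7]=[CH:9]C(=O)C(C)C`? It brings the double bond C9-C7: C7 is the methylene end, and C9 carries one hydrogen and the carbonyl group of the ketone, whose carbon in turn carries an isopropyl group.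

So you have two ends on each side. Which joins which? Read the product, `CC(C)C(=O)[C@@H:9]1[CH2:7][O:8][S:6][C@@H:3]1C`. C3 is bonded to C9 and O8 is bonded to C7, so C3-C9 forms and O8-C7 forms: two bonds form in this step. What becomes of the double bonds? C3-S6 drops to a single bond, and C9-C7 drops to a single bond. S6-O8 is drawn as a single bond on both sides of the arrow. The product as drawn carries no formal charges and holds a five-membered ring; go round it and you pass from C3 to S6, to O8, to C7, to C9 and back to C3. The methyl group stays on C3 and the ketone group on C9, and both of these carbons are stereocentres in the product as drawn. The transition state is endo, with the ketone's carbonyl group s-trans to the reacting C9-C7 double bond. The carbonyl group and the isopropyl group stand outside the ring of reacting atoms, and none of their bonds is among those that change.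

No structure was relaxed in a solvent: each number there rests on single points at the gas-phase geometries and is set against the gas phase; energies are electronic, at B3LYP-D3(BJ)/def2-SVP, the barrier counted from the complex of the two partners; 0.5 kcal/mol or less counts as about the same. The calculation gives this step a barrier of 13.2 kcal/mol in the gas phase. For acetonitrile, the conductor-like model lowers the barrier by 0.3 kcal/mol; SMD lowers it by 0.8 kcal/mol: the first counts as about the same as in the gas phase. For toluene, the conductor-like model lowers the barrier by 0.1 kcal/mol; SMD lowers it by 0.4 kcal/mol: both count as about the same as in the gas phase. Between the two solvents in the conductor-like model the barrier differs by 0.2 kcal/mol, which counts as about the same. By charge is meant the IAO charge. The labelled atoms are, as drawn, C3, S6 and O8 of `C/[CH:3]=[S+:6]/[O-:8]` and C9 and C7 of `[CH2:7]=[CH:9]C(=O)C(C)C`; C3-C9 and O8-C7 form there, C3-S6 drops to a single bond, and C9-C7 drops to a single bond. Signs aside, the labelled atoms bear 0.53 e less charge at the transition state than at the reactant end of the path. Take 100 steps computed alike whose labelled atoms bear over 0.10 e less charge, signs aside, at the transition state: acetonitrile in the conductor-like model lowers the barrier in 31 of them, leaves it about the same in 36 and raises it in 33; this step is among the 36 with about the same barrier; in SMD acetonitrile lowers this step's barrier. The def2-SVP basis is too small for the bonds of oxidised sulfur. This step's gas-phase barrier is better taken from ωB97M-V/def2-TZVP, which on the same geometries gives 21.6 kcal/mol.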